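I start with the molecule as drawn, `[H]/N=[CH:8]\[C:5](=N/[H])[CH:9](O)[CH:2]=O`. C5 is an imine carbon. It carries two carbon neighbours. One is C8, itself an imine carbon with one hydrogen. The other is C9, which bears a hydroxyl group. C9 is also bonded to C2, the carbon of an aldehyde group. So the chain runs C8, C5, C9, C2.

Now the products. `N=[C:5]=[CH:9]O` keeps C5 and C9 joined. `[H]/N=[CH:8]\[CH:2]=O` holds C8 and C2 joined. I read off what that demands. C5-C8 breaks. C9-C2 breaks. C2-C8 forms. C9-C5 rises to a double bond. The two outer carbons of the chain leave the two inner ones and bond to each other. The aldehyde group stays on C2, the imine nitrogen stays on C8, the hydroxyl group stays on C9.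

At the saddle point the reacting atoms C2, C8, C5 and C9 form a ring of four atoms. I commit to that shape and move on.

Next I need energies, and a convention for them: unless something else is named, an energy here is an electronic energy at B3LYP-D3(BJ)/def2-SVP in the gas phase, and a barrier is counted from the minimum at the reactant end of the path. The saddle point and the minima on both sides were optimised at that level; every other level named below is a single point on those structures.

How high is the barrier at the geometry's own level? The calculation finds a barrier in electronic energy above the minimum at the reactant end of the path at B3LYP-D3(BJ)/def2-SVP in the gas phase that comes to 78.7 kcal/mol. Where does the product end lie? There I get a 30.5 kcal/mol reaction energy in electronic energy between the minima at the two ends of the path at B3LYP-D3(BJ)/def2-SVP in the gas phase.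

What does the dispersion term do here? I take it away and keep all else. That leaves a barrier in electronic energy above the minimum at the reactant end of the path at B3LYP/def2-SVP//B3LYP-D3(BJ)/def2-SVP in the gas phase that comes to 79.3 kcal/mol. Put as a shift, at B3LYP-D3(BJ)/def2-SVP, in electronic energy, the D3(BJ) dispersion term moves the barrier, counted from the minimum at the reactant end of the path, by 0.5 kcal/mol, which counts as about the same. The reaction energy comes out as a 31.2 kcal/mol reaction energy in electronic energy between the minima at the two ends of the path at B3LYP/def2-SVP//B3LYP-D3(BJ)/def2-SVP in the gas phase.

Now the next level by name. How far does the number differ there? The single points yield a barrier in electronic energy above the minimum at the reactant end of the path at M06-2X/def2-TZVP//B3LYP-D3(BJ)/def2-SVP in the gas phase that comes to 81.9 kcal/mol. Against the geometry's own level, going from B3LYP-D3(BJ)/def2-SVP to M06-2X/def2-TZVP//B3LYP-D3(BJ)/def2-SVP, in electronic energy in the gas phase, raises the barrier, counted from the minimum at the reactant end of the path, by 3.2 kcal/mol. Between the ends of the path I have a 32.6 kcal/mol reaction energy in electronic energy between the minima at the two ends of the path at M06-2X/def2-TZVP//B3LYP-D3(BJ)/def2-SVP in the gas phase.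

One level remains. For the barrier it returns a barrier in electronic energy above the minimum at the reactant end of the path at ωB97M-V/def2-TZVP//B3LYP-D3(BJ)/def2-SVP in the gas phase that comes to 82.2 kcal/mol. For the two ends of the path it returns a 34.7 kcal/mol reaction energy in electronic energy between the minima at the two ends of the path at ωB97M-V/def2-TZVP//B3LYP-D3(BJ)/def2-SVP in the gas phase. As for the shift, going from B3LYP-D3(BJ)/def2-SVP to ωB97M-V/def2-TZVP//B3LYP-D3(BJ)/def2-SVP, in electronic energy in the gas phase, raises the barrier, counted from the minimum at the reactant end of the path, by 3.5 kcal/mol.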